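A: On the left of `c1ccc([C:3](=[O:1])[N-:4][N+:7]#[C:6]c2ccoc2)cc1>>c1ccc(-[c:3]2[o:1][c:6](-c3ccoc3)[n:7][n:4]2)cc1` a phenyl group sits on the carbonyl carbon C3, and a furan ring sits on C6, joined through a ring carbon that has no bond to the furan oxygen.

B: What links those two carbons?

A: Two nitrogens in a row. N4 is bonded to C3 and bears the formal minus charge; N7 bears the formal plus charge and is joined to C6 by a triple bond as drawn.

B: So the reactant is an open chain with charges on its two nitrogens. What stands at the ends of that chain?

A: Read along it: O1, C3, N4, N7, C6. That is five atoms, with the carbonyl oxygen O1 at one end and C6 at the other.

B: And the right-hand side?

A: The same five atoms stand in a five-membered ring with one oxygen and two nitrogens. The phenyl group is still on C3, the furan ring is still on C6, and neither formal charge remains.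

B: Which bond does that take?

A: One new bond, C6-O1, closes the ring. Nothing breaks as drawn: the bond between the two nitrogens is single on both sides.

B: Which other bonds change?

A: C3-O1 drops to a single bond, and N4-C3 rises to a double bond. C6-N7 is drawn triple on the left and double on the right.

B: Do the phenyl group and the furan ring take part?

A: As drawn, neither has a bond that changes. The whole reaction stays on those five atoms.

B: How high is the barrier to that closure, then?

A: Energies are electronic, at B3LYP-D3(BJ)/def2-SVP; the barrier is counted from the minimum at the reactant end of the path; each number in a solvent rests on single points at the gas-phase geometries and is set against the gas phase; 0.5 kcal/mol or less counts as about the same. The calculation finds a barrier of 6.6 kcal/mol in the gas phase for closing C6-O1.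

B: Acetonitrile raises the barrier by 0.7 kcal/mol in the conductor-like model and raises it by 0.8 kcal/mol in SMD.

A: Toluene raises the barrier by 0.4 kcal/mol in the conductor-like model and raises it by 0.9 kcal/mol in SMD: the first counts as about the same as in the gas phase.

B: Acetonitrile and toluene leave the barrier about where the other does, 0.3 kcal/mol apart, both in the conductor-like model.

A: By charge is meant the IAO charge. The labelled atoms are the carbonyl oxygen O1, the carbonyl carbon C3, the nitrogen N4 on C3, the nitrogen N7 and the furan-bearing carbon C6; C6-O1 forms, C3-O1 drops to a single bond, N4-C3 rises to a double bond, and C6-N7 goes from triple as drawn to double.

B: At the transition state the labelled atoms bear about as much charge, signs aside, as at the reactant end of the path. In every 100 steps computed alike whose labelled atoms bear about as much charge, signs aside, at the transition state, acetonitrile in the conductor-like model lowers the barrier in 46, raises it in 18 and leaves it about the same in 36: this step belongs to the 18 with the higher barrier; in SMD acetonitrile raises this step's barrier.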